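`[H]/N=[C:4](/[NH:5]N)[C:3](C)(C)[C:9]#N`

Let me start with the ring. Four atoms carry the change: C3, C4, N5 and C9. At the saddle point the reacting atoms form a ring of four atoms, and I want to see how that ring comes about from the drawing.

The reactant is `[H]/N=[C:4](/[NH:5]N)[C:3](C)(C)[C:9]#N`. C4 is the amidine carbon. It holds the imine nitrogen, the hydrazine nitrogen N5 and the quaternary carbon C3. C3 holds two methyl groups and the cyano carbon C9. That gives me the chain N5, C4, C3, C9, and its two ends are unbonded in the reactant.

Now the products. One is `C[C:3](C)=[C:4]=N`, the other is `N#[C:9][NH:5]N`. The cyano group has changed its partner. I commit to the bookkeeping. N5-C9 forms. C3-C9 breaks. N5-C4 breaks. C3-C4 rises to a double bond. One molecule becomes two fragments, and the cyano group moves across from carbon to nitrogen in the same step.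

Two bonds break and one bond forms. How high is the saddle point for such a swap? And how does the number differ when the same structures are handed to another level?

I need a convention before any energy. Here energies are given in electronic energy at B3LYP-D3(BJ)/def2-SVP in the gas phase, unless something else is named, and a barrier is counted from the minimum at the reactant end of the path.

I begin at the geometry's own level, where the calculation finds a barrier of 84.9 kcal/mol in electronic energy above the minimum at the reactant end of the path at B3LYP-D3(BJ)/def2-SVP in the gas phase. The far end of the path comes with a reaction energy of 35.8 kcal/mol in electronic energy between the minima at the two ends of the path at B3LYP-D3(BJ)/def2-SVP in the gas phase.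

Next I take away the dispersion term and keep the rest. The single points yield a barrier of 85.5 kcal/mol in electronic energy above the minimum at the reactant end of the path at B3LYP/def2-SVP//B3LYP-D3(BJ)/def2-SVP in the gas phase. For the two fragments I get a reaction energy of 33.0 kcal/mol in electronic energy between the minima at the two ends of the path at B3LYP/def2-SVP//B3LYP-D3(BJ)/def2-SVP in the gas phase. What does the term do to the climb? At B3LYP-D3(BJ)/def2-SVP, in electronic energy, the D3(BJ) dispersion term moves the barrier, counted from the minimum at the reactant end of the path, by 0.5 kcal/mol, which counts as about the same.

Then the remaining level. Computed there, the swap has a barrier of 90.6 kcal/mol in electronic energy above the minimum at the reactant end of the path at ωB97M-V/def2-TZVP//B3LYP-D3(BJ)/def2-SVP in the gas phase. The product side stands at a reaction energy of 39.4 kcal/mol in electronic energy between the minima at the two ends of the path at ωB97M-V/def2-TZVP//B3LYP-D3(BJ)/def2-SVP in the gas phase. Which way is the shift, and by how much? Set against B3LYP-D3(BJ)/def2-SVP, ωB97M-V/def2-TZVP//B3LYP-D3(BJ)/def2-SVP raises the barrier, counted from the minimum at the reactant end of the path, by 5.6 kcal/mol, both in electronic energy in the gas phase.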